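What separates the barrier of the step `C/[C:2](=[N:4]/O)[C:5](=[O:7])[NH:1]C>>C[C:2]([N:4](O)[NH:1]C)=[C:5]=[O:7]` at two levels of theory, and what is to be allowed for on a next step of its class? The oxime carbon C2 carries a methyl group and stands next to the amide carbonyl carbon C5, the oxime nitrogen N4 carries a hydroxyl group, and the amide nitrogen N1 carries a methyl group and one hydrogen. Sorted by what happens to the bonds, this step stands with steps that start from one molecule, from a public data set, recomputed alike, in which likewise a nitrogen-nitrogen bond forms, a carbon-nitrogen bond breaks, a carbon-carbon single bond becomes a double bond and a carbon-nitrogen double bond becomes a single bond. The sorting looks at the changing bonds and at which of them share an atom, at nothing beyond in the molecule; the members hold up to 9 non-hydrogen atoms. N1 is bonded to C5 in the reactant and to N4 in the product, and C2 stands between these two atoms. N1-N4 forms and N1-C5 breaks. In the same step, C5-C2 rises to a double bond and C2-N4 drops to a single bond. At the saddle point, four of the five labelled atoms form a ring, and the fifth lies outside it. The product is an isomer of the reactant, with a ketene unit and a nitrogen-nitrogen single bond as its new features. C5 now bears two double bonds, to C2 and O7, and N4 now bears three single bonds, to N1, C2 and the hydroxyl oxygen. Both barriers are electronic energies in the gas phase, counted from the minimum at the reactant end of the path, on geometries from B3LYP-D3(BJ)/def2-SVP. This step's barrier is 86.6 kcal/mol at M06-2X/def2-TZVP and 84.4 kcal/mol at ωB97M-V/def2-TZVP: it moves by -2.2 kcal/mol. Eight of ten of the 67 steps of its class computed alike show a move between -2.2 kcal/mol and -0.8 kcal/mol, with a median of -1.4 kcal/mol: this step lies at the lower edge of that span. For a next step of this class computed alike, add the class's median to its barrier at M06-2X/def2-TZVP and allow 0.8 kcal/mol either way for the barrier at ωB97M-V/def2-TZVP: of the steps counted, eight of ten or more bear that out. Taken as it is, this step's barrier at M06-2X/def2-TZVP misses the one at ωB97M-V/def2-TZVP by 2.2 kcal/mol; adding the median gives 85.2 kcal/mol and leaves 0.8 kcal/mol: within the allowance. This step belongs to the 67 steps counted.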